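What barrier does the step `[BH3-:1][NH3+:6].COC[C:5](c1ccccc1Cl)=[O:3]>>[BH2:1][NH2:6].COC[C@@H:5](c1ccccc1Cl)[OH:3]` have, how long are its changing bonds at the transition state, and what does the saddle point look like?

Seeing hydrogens on boron and on nitrogen beside a ketone, the forecaster reasoned that H1 should leave B1 as a hydride for C5, and that H6 should leave N6 as a proton for O3. It thought the hydridic hydrogen would suit the electrophilic carbon and the protic hydrogen would suit the basic oxygen.

The step drawn here, read from left to right, is a transfer of two hydrogens from an amine borane to a carbonyl group. To name the molecules, partner A is `[BH3-:1][NH3+:6]`, which bears B1, N6, H1 and H6, and partner B is `COC[C:5](=[O:3])c1ccccc1Cl`, which bears O3 and C5. In the drawing, C5 carries an ortho-chlorophenyl ring and a methoxymethyl group, and it is doubly bonded to O3. On the other molecule, B1 and N6 are joined to each other. H6-O3 and H1-C5 form, while H6-N6 and B1-H1 break, and C5-O3 drops to a single bond.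

The forecaster reasoned that the ortho chlorine and the ether oxygen would withdraw electron density from C5 and make that carbon more electrophilic. It argued that the ortho chlorine would also twist the ring out of conjugation and activate the carbonyl further. The forecaster expected a barrier somewhat below that of an unactivated ketone.

For the geometry, the forecaster reasoned that B1-H1 would be weak and polarised toward hydrogen, so that H1-C5 should be fairly far along at the transition state. It thought that H6-N6 would be strong and would begin to stretch only once O3 had gained negative charge, so it expected only a mild stretch in that bond. The forecaster concluded that the transition state would be central, given a hydride transfer well advanced, a proton transfer early and a product alcohol well below the reactants.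

Now to the energies and the geometry of the calculation. What follows is electronic energy at ωB97M-V/def2-TZVP on geometries from B3LYP-D3(BJ)/def2-SVP in the gas phase wherever nothing else is named, with each barrier counted from the separated molecules. Across the step as a whole, the calculation has a reaction energy in electronic energy between the separate, relaxed molecules of the two sides at ωB97M-V/def2-TZVP//B3LYP-D3(BJ)/def2-SVP in the gas phase that comes to -26.8 kcal/mol. Between the two ends stands a saddle point with a single imaginary frequency of 624i cm-1. A first figure for the climb to it is a barrier in electronic energy above the separated molecules at B3LYP/6-31G(d)//B3LYP-D3(BJ)/def2-SVP in the gas phase that comes to 6.1 kcal/mol. The answer to the question of the barrier is a barrier in electronic energy above the separated molecules at ωB97M-V/def2-TZVP//B3LYP-D3(BJ)/def2-SVP in the gas phase that comes to 3.3 kcal/mol. The blind forecast of 22.0 kcal/mol for the barrier in electronic energy above the separated molecules at ωB97M-V/def2-TZVP//B3LYP-D3(BJ)/def2-SVP in the gas phase lies 18.7 kcal/mol over the calculated value.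

Next come the bonds, beginning with the hydrogen that arrives at carbon. The product alcohol has H1-C5 measuring 1.10 Å at the product end of the path, and the optimised saddle point has H1-C5 measuring 1.40 Å at the transition state. The forecast of 1.35 Å for H1-C5 is 0.05 Å shorter than the calculated value and counts as a hit. On the nitrogen side, the reactant has H6-N6 measuring 1.02 Å at the reactant end of the path, and the saddle point has H6-N6 measuring 1.12 Å at the transition state. The forecast of 1.15 Å for H6-N6 is 0.03 Å longer than the calculated value and counts as a hit. The boron-hydrogen bond has B1-H1 measuring 1.23 Å at the reactant end of the path, and then B1-H1 measuring 1.36 Å at the transition state. The hydrogen arriving at oxygen shows H6-O3 measuring 1.43 Å, and the alcohol has H6-O3 measuring 0.97 Å at the product end of the path.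

Lengths alone leave open how far each bond has come, so bond orders and charges are the next thing to read. By bond order is meant the Wiberg bond order in the IAO basis, by charge the IAO charge, at B3LYP-D3(BJ)/def2-SVP. Of the two bonds that form, the bond order of H6-O3 at the transition state, 0.25, is smaller than that of H1-C5, 0.40. Of the two that break, the bond order of B1-H1 at the transition state, 0.52, is smaller than that of H6-N6, 0.64. Between the molecules, partner A has given up 0.29 e of charge at the transition state, and partner B has taken up 0.29 e of charge at the transition state. At boron, the calculation has -0.35 e on B1 at the reactant end of the path, and then -0.16 e on B1 at the transition state. At oxygen, it has -0.43 e on O3 at the reactant end of the path, and then -0.57 e on O3 at the transition state.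

The motion across the saddle point can be read from the imaginary mode. In that mode, H1-C5 makes up 52% of the stretching of the four forming and breaking bonds in the imaginary mode, and B1-H1 makes up 18% of the stretching of the four forming and breaking bonds in the imaginary mode. On the proton side of the same mode, H6-O3 makes up 21% of the stretching of the four forming and breaking bonds in the imaginary mode, and H6-N6 makes up 9% of the stretching of the four forming and breaking bonds in the imaginary mode.

The path itself comes next. Along the path the bonds change in one stage. Along the path H6-O3 and H6-N6 change together. In terms of bond order, H1-C5 has covered 44% of the way to its product bond order at the transition state, and B1-H1 has covered 47% of the way to its product bond order. On the proton side, H6-O3 has covered 30% of the way to its product bond order, and H6-N6 has covered 30% of the way to its product bond order. The four forming and breaking bonds have made 37% of their change in bond order on average. On the look of the saddle point, the blind forecast that the transition state would be central does not hold: the saddle point is early.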